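Start with what hangs on the reacting atoms in the reaction as drawn: `C/[N+:6]([CH2-:3])=[CH:1]/C#N.C[C:5](C=O)=[CH2:4]>>C[N:6]1[CH2:3][CH2:4][C@:5](C)(C=O)[C@@H:1]1C#N`. As drawn, from left to right, this step is a 1,3-dipolar cycloaddition of an azomethine ylide to an alkene.

The ylide `[CH2-:3]/[N+:6](C)=[CH:1]\C#N` has three atoms that matter. N6 in the middle carries a methyl group and a formal plus charge. On one side it is joined to C3, a bare methylene end with a formal minus charge. On the other side it has a double bond to C1, which bears one hydrogen and a cyano group. One end of the ylide is therefore an unsubstituted carbon, and the other carries the cyano group. The alkene `[CH2:4]=[C:5](C)C=O` also has two different ends. C4 is a plain methylene end with two hydrogens. C5 has no hydrogen at all; it holds a methyl group and a formyl group.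

Now pair up the ends. Two bonds form in this step: C3-C4 joins the two methylene ends, and C1-C5 joins the cyano-bearing carbon to the carbon with the methyl and formyl groups. The C5-C4 and C1-N6 bonds each drop to a single bond. C3-N6 is drawn as a single bond on both sides of the arrow. The formyl and cyano groups stand unchanged on both sides.

The product `C[N:6]1[CH2:3][CH2:4][C@:5](C)(C=O)[C@@H:1]1C#N` has a new five-membered ring made of N6, C3, C4, C5 and C1, and it has no formal charges. C5 is now a quaternary carbon, and both C1 and C5 are stereocentres as drawn. The transition state computed for this pairing has the exo shape, with the formyl group s-trans to the C5-C4 double bond.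

Electronic energies in the gas phase, barriers from the complex of the two partners; both levels on geometries from B3LYP-D3(BJ)/def2-SVP. The two molecules first bind to a complex that lies 2.9 kcal/mol below them at B3LYP/def2-SVP; from the separated molecules the saddle point stands at 8.1 kcal/mol: the barriers here count from the complex, where the climb starts. Keep basis-set superposition in mind: with a double-zeta basis, partners that sit close use each other's basis functions, so the complex and the saddle point both come out a few kcal/mol too low relative to the separated molecules.

The barrier of this step: 11.0 kcal/mol at B3LYP/def2-SVP; 8.5 kcal/mol at B3LYP-D3(BJ)/def2-SVP; the move, -2.5 kcal/mol. Of its class 308 steps are computed alike: for them that move has a median of -2.1 kcal/mol, and eight of ten lie between -3.2 kcal/mol and -1.3 kcal/mol: this step lies inside that span. In eight of ten or more of these steps the class's median, added to the barrier at B3LYP/def2-SVP, gave the barrier at B3LYP-D3(BJ)/def2-SVP to within 1.1 kcal/mol: on a next step of the class computed alike allow for that much. For this step too the sum came within the allowance: 8.9 kcal/mol, 0.4 kcal/mol from its barrier at B3LYP-D3(BJ)/def2-SVP; with nothing added the two barriers lie 2.5 kcal/mol apart; this step is itself among the 308 steps counted.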